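Start with what sits where. One molecule is `O=[C:9]=[CH:7]F`, a ketene: C9 is the central carbon and carries the double bond to oxygen, and C7 is the terminal carbon, which carries one fluorine and one hydrogen. The other is `COC[CH:5]=[O:6]`, an aldehyde: C5 is the carbonyl carbon, O6 its oxygen, and C5 also carries one hydrogen and a methoxymethyl group. The ether oxygen of that group stands one methylene away from C5, and none of the changing bonds touches it.

Which bonds have to change? The product is a lactone with a four-membered ring. Two bonds form: C7-C5 closes one side of the ring and C9-O6 closes the other. C7-C9 drops to a single bond, and so does C5-O6. The labelled step is `O=[C:9]=[CH:7]F.COC[CH:5]=[O:6]>>COC[C@@H:5]1[C@@H:7](F)[C:9](=O)[O:6]1`. The lactone keeps fluorine on C7 and the methoxymethyl group on C5, and C5 and C7 are both stereocentres. Both paths make and change the same bonds. The fork lies in the names of the products: the trans lactone path ends at `COC[C@H:5]1[O:6][C:9](=O)[C@@H:7]1F` and the cis lactone path at `COC[C@@H:5]1[O:6][C:9](=O)[C@@H:7]1F`. Drawn this way, the two products share the sense at C7 and carry opposite senses at C5.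

What would tell the two paths apart, with nothing but the drawings in hand? The forecaster reasoned that the fluorine on C7 would repel the incoming carbonyl oxygen with its lone pairs. It reasoned that the ketene should turn the fluorine away from the aldehyde and the hydrogen toward it. That orientation was thought to lead to the cis lactone. The forecaster argued that the methoxymethyl group on C5 should keep clear of the old ketene oxygen and of the fluorine lone pairs, and that the arrangement doing so would again deliver the cis lactone. To the forecaster the trans lactone path would force fluorine toward the aldehyde or the methoxymethyl group toward the ketene oxygen. The forecaster expected that the cis lactone path would have the lower barrier.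

Energies are given in electronic energy at ωB97M-V/def2-TZVP//B3LYP-D3(BJ)/def2-SVP in the gas phase, unless something else is named, and a barrier is counted from the separated molecules. The blind forecast that the cis lactone path would have the lower barrier does not hold: the barrier in electronic energy above the separated molecules at ωB97M-V/def2-TZVP//B3LYP-D3(BJ)/def2-SVP in the gas phase on the trans lactone path, 11.0 kcal/mol, and that on the cis lactone path, 11.6 kcal/mol, are about the same. As for the gap itself, the barrier in electronic energy above the separated molecules at ωB97M-V/def2-TZVP//B3LYP-D3(BJ)/def2-SVP in the gas phase of the cis lactone path and that of the trans lactone path lie 0.6 kcal/mol apart, which counts as about the same. The trans lactone path and the cis lactone path lie too close to name a winner.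

The saddle points come next, one question at a time. A note on terms goes here: by bond order is meant the Wiberg bond order in the IAO basis, by charge the IAO charge, at B3LYP-D3(BJ)/def2-SVP. How far along is each transition state on its way from the separated molecules to the ring? The transition state is early in both paths. The forming bonds to ask about are C7-C5 and C9-O6, and the atoms are C7, C9 and C5. Set side by side, the two paths are about the same in the share of its change in bond order that C7-C5 has made, the share of its change in bond order that C9-O6 has made, the charge on C7, the charge on C9 and the charge on C5, all at the transition state. That leaves O6, the carbonyl oxygen of the aldehyde and the ring oxygen of the lactone: the charge on O6 at the transition state of the cis lactone path, -0.41 e, is more negative than that at the transition state of the trans lactone path, -0.36 e.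

Now the products of the two paths. The two lactones have the same ring and the same substituents, and they differ at C5 as noted. The reaction energy in electronic energy between the separate, relaxed molecules of the two sides at ωB97M-V/def2-TZVP//B3LYP-D3(BJ)/def2-SVP in the gas phase on the trans lactone path, -47.7 kcal/mol, is lower than that on the cis lactone path, -46.0 kcal/mol. One last pair of barriers goes into these notes, for me to set beside the first pair: the barrier in electronic energy above the separated molecules at B3LYP-D3(BJ)/def2-SVP in the gas phase on the trans lactone path, 7.4 kcal/mol, and that on the cis lactone path, 7.8 kcal/mol, are about the same.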